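`C/[N+:8]([CH2-:6])=[CH:7]\[C:5](C)=O.C/[CH:2]=[CH:9]\CC#N`

Let us stand at the board and name what has to change. Two bonds have to be made, C7-C2 and C6-C9, in this step: `C/[N+:8]([CH2-:6])=[CH:7]\[C:5](C)=O.C/[CH:2]=[CH:9]\CC#N>>C[N:8]1[CH2:6][C@@H:9](CC#N)[C@@H:2](C)[C@H:7]1[C:5](C)=O`. The step drawn here, read from left to right, is a 1,3-dipolar cycloaddition of an azomethine ylide to an alkene. In the drawing no bond breaks, and C2-C9 and C7-N8 each drop to a single bond.

We take the partners in turn. One partner is `C/[N+:8]([CH2-:6])=[CH:7]\[C:5](C)=O`. Here N8 carries a methyl group and the formal positive charge, C6 is a methylene end with the formal negative charge, and C7 holds one hydrogen and an acetyl group, whose carbonyl carbon is C5. The other partner is `C/[CH:2]=[CH:9]\CC#N`. Its double bond joins C2 and C9: C2 carries a methyl group and C9 a cyanomethyl group, and these two substituents are drawn on the same side of that double bond.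

What we want to reach is `C[N:8]1[CH2:6][C@@H:9](CC#N)[C@@H:2](C)[C@H:7]1[C:5](C)=O`. We read it around the ring: N8, C6, C9, C2, C7 and back to N8. That molecule has a five-membered ring with one nitrogen in it, and it carries no formal charges. The methyl group stays on N8, the acetyl group on C7, the other methyl group on C2 and the cyanomethyl group on C9. The calculated path has an endo transition state, with methyl as the reference group on the alkene, and it is s-cis at the carbonyl group on C7.

Now we walk along that path from the reactant end, and we agree on our terms for the walk. What follows is electronic energy at B3LYP-D3(BJ)/def2-SVP in the gas phase, with each barrier counted from the complex of the two partners, wherever nothing else is named. By bond order is meant the Wiberg bond order in the IAO basis, by charge the IAO charge.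

We keep our eyes on the gaps C7-C2 and C6-C9, and in the calculation the point at 23% of the stretch of the path in which the bonds change has an electronic energy at B3LYP-D3(BJ)/def2-SVP in the gas phase of 7.8 kcal/mol above the complex of the two partners, with 2.67 Å for C7-C2 (bond order 0.12), 2.51 Å for C6-C9 (0.15).

Where does the transition state lie? The transition state is reached at 42% of the stretch of the path in which the bonds change.

How high does it stand? The calculation gives a 10.5 kcal/mol barrier in electronic energy above the complex of the two partners at B3LYP-D3(BJ)/def2-SVP in the gas phase. Right beside it stands a 12.2 kcal/mol barrier in electronic energy above the complex of the two partners at ωB97M-V/def2-TZVP//B3LYP-D3(BJ)/def2-SVP in the gas phase.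

How far have the two forming bonds come at that saddle point? Early or late is judged here by the bond orders: on average the two forming bonds have come 32% of their way at the transition state (early under 40%, late over 60%), which makes it early; the place on the way, in per cent of the stretch, is a second measure.

We go back to the gaps C7-C2 and C6-C9 and read them once more: the point at 50% of the stretch of the path in which the bonds change has an electronic energy at B3LYP-D3(BJ)/def2-SVP in the gas phase of 9.6 kcal/mol above the complex of the two partners, with 2.41 Å for C7-C2 (bond order 0.34), 2.11 Å for C6-C9 (0.50).

The path goes on beyond the point at 50% of that stretch: the energy there is still 42.2 kcal/mol above the minimum at the product end of the path. The computed path as a whole has a reaction energy that comes to -32.6 kcal/mol in electronic energy between the minima at the two ends of the path at B3LYP-D3(BJ)/def2-SVP in the gas phase. With the geometries unchanged, a better level, ωB97M-V/def2-TZVP, gives this step a reaction energy of -42.2 kcal/mol.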